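How far along its path does the saddle point of the step `CC(C)[C:4]1=[C:5](C)[C@@H:3]2CC[C@H:9]1[C:8]2=[O:6]>>CC(C)[C:4]1=[CH:9]CC[CH:3]=[C:5]1C.[C-:8]#[O+:6]` lie, and where does that place it among the steps of its class?

Begin at the reactant end of the path, before any bond has started to change. The molecule there is the bicyclic ketone `CC(C)[C:4]1=[C:5](C)[C@@H:3]2CC[C@H:9]1[C:8]2=[O:6]`. Its six-membered carbon ring runs through C3, C5, C4 and C9, then through two methylene carbons back to C3. C8, the carbonyl carbon, spans that ring as a bridge: it is bonded to C3 and to C9 and carries O6 by a double bond. C4 and C5 are joined by the only carbon-carbon double bond of the ketone. The products are the diene `CC(C)[C:4]1=[CH:9]CC[CH:3]=[C:5]1C` and carbon monoxide `[C-:8]#[O+:6]`. The step drawn here, read from left to right, is a cheletropic loss of carbon monoxide from a cyclic ketone to a diene.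

Two bonds break: C9-C8 breaks and C3-C8 breaks. These are the two bonds that tie C8 to the six-membered ring, so C8 departs with O6 as a separate molecule. No bond forms between atoms that were unbonded. All the other changes are changes of order among bonds already present. C9-C4 rises to a double bond. C5-C3 rises to a double bond. C4-C5 drops to a single bond. C8-O6 rises to a triple bond. The six-membered ring stays intact, with its atoms in the same sequence, and the two methylene carbons take part in none of these changes.

At the reacting atoms, C4 bears an isopropyl group and C5 bears a methyl group. Each of the two bridgehead carbons, C3 and C9, bears one hydrogen and is bonded to one of the methylene carbons. The two breaking bonds therefore have different neighbours: C3 stands next to the methyl-bearing C5, and C9 stands next to the isopropyl-bearing C4. In the diene, C4 and C5 are the inner carbons of the diene unit, each with its group, while C3 and C9 are the outer carbons, each with its hydrogen.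

At B3LYP-D3(BJ)/def2-SVP in the gas phase: electronic energies, counted from the minimum at the reactant end of the path; a bond's progress is the share made of its change in Wiberg bond order between the path's two ends. The barrier comes to 36.8 kcal/mol, the reaction energy to +10.8 kcal/mol. The saddle point has C9-C8 at 2.09 Å (bond order 0.40) and C3-C8 at 2.10 Å (bond order 0.40). There the two breaking bonds have come 57% of their way on the mean; in its class, 333 steps computed alike, the median is 58% and eight of ten lie between 56% and 60%: this step lies at the lower edge of that span, within a point of its end. Cut in two at their median reaction energy, +28.4 kcal/mol, these steps stand so: the less uphill half has its saddle points at a median of 57%, the other half at 58%: within a point of each other: in this class the two halves do not part; this step is of the less uphill half. Beside two other classes computed alike, from the most downhill on, each with its median reaction energy and the median of how far the bonds have come at its saddle points: a 1,3-dipolar cycloaddition of a nitrone to an alkyne, 223 steps: -43.3 kcal/mol, 31%; a [2+2] cycloaddition of two ketenes to a cyclobutane-1,3-dione, 68 steps: -27.8 kcal/mol, 39%; this step's class, 333 steps: +28.4 kcal/mol, 58%. Within 2 points of the median of this step's class: there lie eight of ten or more of its steps, and so much a next step of the class has to allow for.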